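`C[C:6]#[N+:2][C-:7](c1ccc([N+](=O)[O-])cc1)[CH:9]=[CH2:4]>>C[C:6]1=[N:2][C:7](c2ccc([N+](=O)[O-])cc2)=[CH:9][CH2:4]1`

`CO[C-:7]([CH:9]=[CH2:4])[N+:2]#[C:6]C>>CO[C:7]1=[CH:9][CH2:4][C:6](C)=[N:2]1`

The pair shown is made of two reactions of a single class: each time, from left to right as drawn, a 1,5-electrocyclisation of a C-vinyl nitrile ylide.

Both reactions are built on one chain of five atoms, C4, C9, C7, N2 and C6, with a methyl group on C6. On the left-hand side of each, this chain is open: C4 and C9 are joined by a double bond, C9 and C7 by a single bond, C7 and N2 by a single bond, and N2 and C6 by a triple bond, with a formal negative charge on C7 and a formal positive charge on N2. The right-hand side of each is a five-membered ring made of these five atoms. The new bond on the right-hand side is C6-C4, which closes the ring. C7-C9 rises to a double bond, and C9-C4 drops to a single bond. C6-N2, triple on the left-hand side, is a double bond on the right-hand side. The formal charges on C7 and N2 are gone. One group differs between the two reactions: the 4-nitrophenyl member carries a 4-nitrophenyl group on C7, bonded through a ring carbon, and the methoxy member carries a methoxy group there, bonded through its oxygen. On both sides of each reaction, this group stands on C7, an atom whose bonds change. C7 is next to C9 and N2, and one atom lies between it and each end of the new bond, C6 and C4.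

The four reaction energies are computed at B3LYP-D3(BJ)/def2-SVP for the gas phase; a difference of 1.0 kcal/mol or less is too close to call; above that, the lower reaction energy is the more negative or less positive one; reactants and products keep the structures optimised at B3LYP-D3(BJ)/def2-SVP, where their harmonic frequencies are computed as well; a reaction energy is, for both members, the difference between the reactant and the product, each at its lowest located minimum, left-hand side subtracted from right-hand side; each free energy is that of ideal gases at 1 atm and 298.15 K.

The reaction energies in electronic energy are -42.1 kcal/mol (the 4-nitrophenyl member) and -45.8 kcal/mol (the methoxy member): the methoxy member is lower in reaction energy by 3.7 kcal/mol.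

For the reaction energy in free energy the calculation returns -38.4 kcal/mol for the 4-nitrophenyl member and -41.8 kcal/mol for the methoxy member; the two differ by 3.4 kcal/mol, with the methoxy member the lower.

Run the methoxy member's reaction forwards and the 4-nitrophenyl member's backwards, on paper: the energy of that exchange is the methoxy member's reaction energy less the 4-nitrophenyl member's.

Between electronic energy and free energy the shifts in reaction energy are +3.7 kcal/mol for the 4-nitrophenyl member, +4.0 kcal/mol for the methoxy member: the difference goes from -3.7 kcal/mol to -3.4 kcal/mol, a change of 0.3 kcal/mol.

In this class, where 121 pairs of 108 reactions are counted, a reaction energy shifts by 3.9 kcal/mol in the median, a difference by 0.7 kcal/mol (sizes only); eight in ten differences change by 1.1 kcal/mol at most; a lower member is named in electronic energy in 82 pairs; in free energy that member stays lower in 79, gives way in none, and the call is too close in 3; the pairs counted for the class include this pair.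

For one more pair from the class, the difference in free energy can be put equal to the one in electronic energy, a rule that is off by 1.1 kcal/mol or less eight times out of ten; in 79 of the 82 ranked pairs the lower member stays the same; a difference changes by 0.7 kcal/mol in the median, a reaction energy on its own shifts by 3.9 kcal/mol: at least twice as much; whether the harmonic treatment is right in itself, these counts do not say.

This pair's own difference changes by 0.3 kcal/mol between the two settings, within the rule's 1.1 kcal/mol; the methoxy member stays the lower member, in electronic energy and in free energy.

How often such an estimate holds was counted on some computed cases of the class; for further cases it may hold less often.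

B3LYP-D3(BJ)/def2-SVP puts the electronic reaction energies too high: on the same geometries ωB97M-V/def2-TZVP gives -52.0 kcal/mol for the 4-nitrophenyl member and -54.4 kcal/mol for the methoxy member.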